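Start with what is drawn: `C1COC([c:6]2[n:7][n:2][cH:5][n:3][n:8]2)O1.[CH:4]#[CH:1]>>C1COC([C@:6]23[N:7]=[N:2][C@H:5]([N:3]=[N:8]2)[CH:4]=[CH:1]3)O1`. As drawn, from left to right, this step is a Diels-Alder reaction of an azine with an alkyne. What sits on the reacting atoms? The azine is a six-membered ring of four nitrogens and two carbons. In it, C5 carries a hydrogen, and C6 carries a five-membered cyclic acetal, attached through the carbon between its two oxygens. Each of these ring carbons has two nitrogens next to it: N2 and N3 at C5, N7 and N8 at C6. The alkyne is plain acetylene, C4 and C1, with one hydrogen on each carbon. Which bonds must form? Two: C5-C4 and C6-C1, which join the alkyne across the ring. What else changes? C5-N2, C5-N3, C6-N7 and C6-N8 each drop to a single bond, N2-N7 and N3-N8 each rise to a double bond, and C4-C1 drops from triple to double. What is new in the product? It is a bicycle with C5 and C6 as bridgeheads, linked by three bridges: two of two nitrogens, one of two carbons. C5 now bears C4, and C6 bears C1.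

The geometries come from B3LYP-D3(BJ)/def2-SVP; the barriers, electronic energies in the gas phase, count from the separated molecules. At M06-2X/def2-TZVP this step's barrier is 15.0 kcal/mol, at ωB97M-V/def2-TZVP 15.4 kcal/mol: a move by +0.4 kcal/mol. For that change the class's median is -0.2 kcal/mol over 182 steps computed alike; eight of ten lie between -0.7 kcal/mol and +0.2 kcal/mol; this step lies over the upper end of that span. In the median the class hardly moves, by -0.2 kcal/mol: what matters is the allowance; for a next step of this class computed alike, add the class's median to its barrier at M06-2X/def2-TZVP and allow 0.5 kcal/mol either way for the barrier at ωB97M-V/def2-TZVP: for eight of ten or more of the counted steps the allowance was enough. Left as they are, this step's two barriers are 0.4 kcal/mol apart; with the median added the sum reads 14.8 kcal/mol and misses by 0.6 kcal/mol: outside the allowance; for this one step adding the median widens the miss. The 182 steps counted include this step.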